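`C[C:1]([O:3][C@@H:4](c1ccco1)[CH:6]=[CH2:8])=[CH2:2]`

What changes in this rearrangement when the group on C4 is 2-furyl in one ether and cyclobutyl in the other?

Start with what is drawn. The two ethers are `[CH2:8]=[CH:6][C@@H:4]([O:3][C:1](=[CH2:2])C)c1ccco1` and `[CH2:8]=[CH:6][C@@H:4]([O:3][C:1](=[CH2:2])C)C1CCC1`. In each, O3 links C1 to C4. C1 carries a methyl group and a double bond to the methylene end C2, while C4 carries the vinyl unit of C6 and C8 beside the group that varies. For the 2-furyl member the labelled reaction is `C[C:1]([O:3][C@@H:4](c1ccco1)[CH:6]=[CH2:8])=[CH2:2]>>C[C:1](=[O:3])[CH2:2][CH2:8]/[CH:6]=[CH:4]\c1ccco1`. C2-C8 forms and O3-C4 breaks, C1-O3 rises to a double bond, C4-C6 rises to a double bond, and both C2-C1 and C6-C8 drop to single bonds. The reacting atoms form a ring of six atoms, a chair at the transition state, in both members. The group that varies sits directly on C4, an atom that loses a bond.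

From the structures alone, a forecaster reasoned that C4 would take on partial positive character as O3-C4 stretched. The forecaster expected the 2-furyl ring to spread that charge and extend conjugation over the forming C4-C6 double bond. It reasoned that the cyclobutyl group would offer C4 no such pi system. It concluded that the 2-furyl member should have the lower barrier and put a figure on the gap.

Barriers are counted from the reactant at its lowest located minimum; unless something else is named they are given in electronic energy, in the gas phase, at ωB97M-V/def2-TZVP//B3LYP-D3(BJ)/def2-SVP. The blind forecast that the 2-furyl member would have the lower barrier holds: the barrier in electronic energy above the reactant at its lowest located minimum at ωB97M-V/def2-TZVP//B3LYP-D3(BJ)/def2-SVP in the gas phase for the 2-furyl member, 30.6 kcal/mol, is lower than that for the cyclobutyl member, 33.1 kcal/mol. As to the size, the blind forecast of 3.0 kcal/mol for the gap by which the 2-furyl member would lie below the other, both barriers taken in electronic energy above the reactant at its lowest located minimum at ωB97M-V/def2-TZVP//B3LYP-D3(BJ)/def2-SVP in the gas phase, came out 0.5 kcal/mol too large, which counts as a hit. The barrier in electronic energy above the reactant at its lowest located minimum at ωB97M-V/def2-TZVP//B3LYP-D3(BJ)/def2-SVP in the gas phase of the cyclobutyl member lies 2.5 kcal/mol above that of the 2-furyl member.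

Now look at each transition state. The charges are IAO charges and the bond orders are of Wiberg's kind, in the IAO basis, at B3LYP-D3(BJ)/def2-SVP. The group stands on C4. The bond to ask about next is O3-C4, then C2-C8. O3-C4 is further along than C2-C8 at the transition state of the 2-furyl member, and O3-C4 is further along than C2-C8 at the transition state of the cyclobutyl member.

How evenly do the two bonds change? The synchronicity at the transition state of the cyclobutyl member, 0.71, is larger than that at the transition state of the 2-furyl member, 0.57.

And the charge on the atom that carries the group? The charge on C4 at the transition state of the cyclobutyl member, 0.03 e, is more positive than that at the transition state of the 2-furyl member, -0.01 e. The two members are about the same in the mean share of their change in bond order that the two forming and breaking bonds have made, the charge on C2, the charge on O3 and the charge on C8, all at the transition state.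

Where does the step end? The reaction energy in electronic energy between the separate, relaxed molecules of the two sides at ωB97M-V/def2-TZVP//B3LYP-D3(BJ)/def2-SVP in the gas phase for the 2-furyl member, -24.1 kcal/mol, is lower than that for the cyclobutyl member, -19.4 kcal/mol.

Finally, the barrier in electronic energy above the reactant at its lowest located minimum at B3LYP-D3(BJ)/def2-SVP in the gas phase for the 2-furyl member, 21.8 kcal/mol, is lower than that for the cyclobutyl member, 26.8 kcal/mol.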